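`C/[N:7]=[CH:2]/[CH:9]=[C:5](/Cl)[CH3:4]>>C[NH:7]/[CH:2]=[CH:9]\[C:5](Cl)=[CH2:4]`

`C/[N:7]=[CH:2]/[CH:9]=[C:5](/c1cccc([N+](=O)[O-])c1)[CH3:4]>>C[NH:7]/[CH:2]=[CH:9]\[C:5](c1cccc([N+](=O)[O-])c1)=[CH2:4]`

The two reactions shown share their class: either one, taken from left to right as drawn, is a [1,5] sigmatropic shift of hydrogen from a methyl group, cis to the imine carbon and facing the lone pair of nitrogen, to the nitrogen of a 1-azadiene, giving a dienamine.

One swap separates the two reactions: the group on C5 is a chlorine atom in the chloro member and a 3-nitrophenyl ring in the 3-nitrophenyl member. The bond changes are the same in both members, so I note them once. The left-hand side is the azadiene, with a methyl group on N7, double bonds at C2-N7 and C5-C9, and C4 as a methyl carbon on C5 that carries H4. The right-hand side is the dienamine. H4-N7 is the new bond there, and H4-C4 is gone. C4-C5 rises to a double bond, which leaves C4 as a methylene end. C9-C2 also rises to a double bond. C5-C9 drops to a single bond, and C2-N7 drops to a single bond.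

On both sides the changed group is bonded to C5, an atom whose bonds change. On the left-hand side it is a substituent on the C5-C9 double bond, and on the right-hand side it is a substituent on the C4-C5 double bond. It also stands next to C4, the carbon that holds H4 on the left-hand side. In the 3-nitrophenyl member a ring carbon makes the attachment to C5, and the nitro group is further off, meta to that ring carbon.

Which member has the lower, that is the more negative, reaction energy is said only for differences above 1.0 kcal/mol; what is compared throughout is the reaction energy at B3LYP-D3(BJ)/def2-SVP in the gas phase; either member's reaction energy is a difference between the reactant and the product, each at its lowest located minimum: right-hand side less left-hand side; neither kind of energy has structures of its own: structures and harmonic frequencies are those of B3LYP-D3(BJ)/def2-SVP; each free energy is that of ideal gases at 1 atm and 298.15 K.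

The chloro member has a reaction energy of 1.7 kcal/mol in electronic energy, the 3-nitrophenyl member one of 2.0 kcal/mol; the two differ by 0.3 kcal/mol: too close to call.

In free energy the chloro member shows a reaction energy of 1.9 kcal/mol, the 3-nitrophenyl member one of 3.0 kcal/mol: a difference of 1.1 kcal/mol, and the chloro member lies lower.

The 3-nitrophenyl member's reaction energy less the chloro member's equals the energy of an exchange on paper, in which the 3-nitrophenyl member's reaction runs forwards and the chloro member's backwards.

On going from electronic energy to free energy the reaction energy of the chloro member shifts by +0.2 kcal/mol, the one of the 3-nitrophenyl member by +1.0 kcal/mol; the difference between the two changes by 0.8 kcal/mol, from +0.3 kcal/mol to +1.1 kcal/mol.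

For this class the count runs over 146 pairs, which draw on 120 reactions: a reaction energy shifts by 1.1 kcal/mol in the median, a difference by 0.5 kcal/mol (sizes only); eight in ten differences change by 0.9 kcal/mol at most; for the 95 pairs that can be ranked in electronic energy, the ranking in free energy is the same in 80, reversed in none and too close to call in 15; this pair is one of the pairs counted for the class.

For one more pair from the class, the difference in electronic energy serves as the estimate in free energy, to within 0.9 kcal/mol eight times out of ten; in 80 of the 95 ranked pairs the lower member stays the same; one reaction energy alone shifts by 1.1 kcal/mol in the median, at least double the 0.5 kcal/mol of a difference; agreement between the two settings is counted; the accuracy of the harmonic treatment is a separate matter.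

The rule, applied to this pair, misses by 0.8 kcal/mol, within the 0.9 kcal/mol allowed; and a ranking is possible in free energy (the chloro member lower) but not in electronic energy.

How often such an estimate holds was counted on some computed cases of the class; for further cases it may hold less often.

On the same geometries the more reliable ωB97M-V/def2-TZVP gives electronic reaction energies of +3.9 kcal/mol for the chloro member and +1.7 kcal/mol for the 3-nitrophenyl member. By those values the 3-nitrophenyl member has the lower reaction energy. In free energy, by the same corrections as above, they become +4.1 kcal/mol for the chloro member and +2.7 kcal/mol for the 3-nitrophenyl member, so there the 3-nitrophenyl member has the lower reaction energy, the reverse of the order found above.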